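`CC(=O)[N-:9][N+:2](C)=[CH2:5].N#CC[C:1]#[CH:7]>>CC(=O)[N:9]1[N:2](C)[CH2:5][C:1](CC#N)=[CH:7]1`

`CC(=O)[N-:9][N+:2](C)=[CH2:5].c1coc([C:1]#[CH:7])c1>>CC(=O)[N:9]1[N:2](C)[CH2:5][C:1](c2ccco2)=[CH:7]1`

The two reactions drawn here belong to one class: read from left to right, each is a 1,3-dipolar cycloaddition of an azomethine imine to an alkyne.

The single change sits on the alkyne: the cyanomethyl member has a cyanomethyl group on C1, and the 2-furyl member has a 2-furyl group on C1. The cyanomethyl group is a methylene carbon carrying a cyano group. The 2-furyl group is a five-membered ring of four carbons and one oxygen, attached through a carbon next to the oxygen. Everything else is shared. In each alkyne, C1 is triple-bonded to C7, and C7 carries a hydrogen. The azomethine imine is the same molecule in both members: N9 carries an acetyl group and the formal negative charge, and N2 carries a methyl group and the formal positive charge and is double-bonded to the methylene carbon C5. In both members C5-C1 forms and N9-C7 forms, and no bond breaks as drawn. C5-N2 drops to a single bond, and C1-C7 drops to a double bond. The changed group sits directly on C1, an atom that gains a bond. Each product holds a new five-membered ring with two nitrogens side by side. Its atoms run N9, N2, C5, C1, C7, with the acetyl group on N9, the methyl group on N2 and the varied group on C1.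

The two barriers have the same kind of zero: the separated molecules; every barrier below is an electronic energy at B3LYP-D3(BJ)/def2-SVP; at 1.0 kcal/mol or less a gap counts as too close to call; the geometries come from the gas phase for both media.

In the gas phase the calculation gives 6.1 kcal/mol for the cyanomethyl member and 5.0 kcal/mol for the 2-furyl member: the two lie 1.1 kcal/mol apart, and the 2-furyl member has the lower barrier.

The cyanomethyl member's barrier stands at 9.8 kcal/mol and the 2-furyl member's at 8.1 kcal/mol in a conductor-like polarizable continuum model of acetonitrile: the two lie 1.7 kcal/mol apart, and the 2-furyl member has the lower barrier.

The cyanomethyl member's barrier moves by +3.7 kcal/mol from the gas phase to the conductor-like model of acetonitrile, the 2-furyl member's by +3.1 kcal/mol; the 2-furyl member's barrier less the cyanomethyl member's makes a gap of -1.1 kcal/mol before the change and of -1.7 kcal/mol after, a move of 0.6 kcal/mol.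

For the 150 pairs counted in this class, which 171 reactions make up, the median size of a barrier's move is 3.3 kcal/mol, that of a gap's move 0.6 kcal/mol; 1.2 kcal/mol or less is the move of eight gaps in ten; 104 of the pairs have a gap that is called in the gas phase: in the conductor-like model of acetonitrile the order is kept in 83 of these, turned round in none and too close to call in 21; this pair is one of those counted.

As for a further pair of this class, the gap in the conductor-like model of acetonitrile is usually found within 1.2 kcal/mol of the gap in the gas phase; the barriers themselves move at least twice as far: 3.3 kcal/mol in the median against 0.6 kcal/mol; these numbers leave aside how near the continuum model comes to the truth.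

For this pair the gap's move is 0.6 kcal/mol: within the 1.2 kcal/mol that covers eight cases of ten; the pair's order holds: the 2-furyl member has the lower barrier in the gas phase and in the conductor-like model of acetonitrile.

How often such an estimate holds was counted on some computed cases of the class; for further cases it may hold less often.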